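The forecaster could see the drawing of the two molecules and was told which bonds change, and it could see no energy, no length and no charge from the calculation. The step as drawn is `COC(=O)[N:4]=[N+:9]=[N-:3].COC[C:2]#[C:5]C>>COC[c:2]1[n:3][n:9][n:4](C(=O)OC)[c:5]1C`. As drawn, from left to right, this step is a 1,3-dipolar cycloaddition of an azide to an alkyne. Partner A is `COC(=O)[N:4]=[N+:9]=[N-:3]`, which bears N3, N4 and N9, and partner B is `C[C:5]#[C:2]COC`, which bears C2 and C5.

Read off the drawing, N4 carries the ester group, C5 carries a methyl group and C2 carries a methoxymethyl group. N9 sits in the middle of the azide chain and N3 stands at its free end. Two bonds form, N4-C5 and N3-C2, and they close a ring of five atoms.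

The forecaster reasoned that the ester group on N4 would pull electron density out of partner A. It reasoned that partner B would then be the electron-rich side. The forecaster argued that the filled orbital of partner B would feed the empty orbital of partner A, and, mistakenly, that the larger lobe of that empty orbital would sit on N4, whereas in an azide it sits on the nitrogen at the free end, N3. The forecaster thought the methyl group on C5 would be smaller than the methoxymethyl group on C2 and would let N4 approach C5 more closely. The forecaster expected the N4-C5 distance at the transition state to be the shorter one, with N3-C2 lagging at a longer distance.

For the barrier, two influences were expected to pull against each other. The forecaster reasoned that bending partner A and distorting partner B would cost energy, and that the two substituents on the triple bond would add to that cost. The forecaster argued that the ester group would lower the empty orbital of partner A and would pull the barrier down somewhat. The forecaster concluded that both forming bonds would still be long at the transition state, and that this transition state would sit midway between reactants and product, central in its look.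

Now the structure that the calculation arrives at. The path has a single stage, with a single imaginary frequency of 316i cm-1 at its saddle point. The optimised transition state has an N4-C5 distance of 2.28 Å at the transition state. The forecast of 2.15 Å for N4-C5 is 0.13 Å shorter than the calculated value and counts as a hit. The other forming bond comes in with an N3-C2 distance of 2.13 Å. The forecast of 2.30 Å for N3-C2 is 0.17 Å longer than the calculated value. N3-C2 at the transition state, 2.13 Å, is shorter than N4-C5, 2.28 Å. The blind forecast that N4-C5 would be the shorter one does not hold. The closed ring has an N4-C5 distance of 1.38 Å at the product end of the path and an N3-C2 distance of 1.37 Å. The motion over the saddle point divides between the two new bonds: of the stretching of the two forming bonds in the imaginary mode, N4-C5 makes up 26%, and of the stretching of the two forming bonds in the imaginary mode, N3-C2 makes up 74%.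

How far have the bonds come? The bond orders are of Wiberg's kind, in the IAO basis and the charges are IAO charges, at B3LYP-D3(BJ)/def2-SVP. The new bonds carry a bond order of 0.22 for N4-C5 at the transition state and a bond order of 0.31 for N3-C2. The old bonds of the azide chain and the alkyne stand at a bond order of 1.38 for N4-N9, a bond order of 2.16 for N9-N3 and a bond order of 2.46 for C5-C2. N4-C5 stands at 18% of its change in bond order, and N3-C2 stands at 24% of its change in bond order. The pair has a synchronicity of 0.86 at the transition state. On average the two forming bonds stand at 21% of their change in bond order at the transition state. The blind forecast that the transition state would be central does not hold: this is an early transition state.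

Next, the electrons. The calculation places the HOMO of partner A at -8.2 eV at B3LYP-D3(BJ)/def2-SVP and the LUMO of partner A at -1.5 eV at B3LYP-D3(BJ)/def2-SVP. For the alkyne it places the HOMO of partner B at -7.0 eV at B3LYP-D3(BJ)/def2-SVP and the LUMO of partner B at 0.8 eV at B3LYP-D3(BJ)/def2-SVP. The gap from the HOMO of partner B to the LUMO of partner A at B3LYP-D3(BJ)/def2-SVP, 5.5 eV, is smaller than the gap from the HOMO of partner A to the LUMO of partner B at B3LYP-D3(BJ)/def2-SVP, 9.0 eV. Partner A has taken up 0.11 e of charge at the transition state, and partner B has given up 0.11 e of charge at the transition state. On the nitrogen with the ester group the charge runs from -0.29 e on N4 at the reactant end of the path to -0.23 e on N4 at the transition state. On the carbon with the methyl group it runs from -0.04 e on C5 at the reactant end of the path to 0.03 e on C5 at the transition state. At the free end of the azide chain it runs from -0.12 e on N3 at the reactant end of the path to -0.11 e on N3 at the transition state. On the carbon with the methoxymethyl group it runs from -0.11 e on C2 at the reactant end of the path to -0.09 e on C2 at the transition state.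

Now the energies. What follows is electronic energy at M06-2X/def2-TZVP on geometries from B3LYP-D3(BJ)/def2-SVP in the gas phase, with each barrier counted from the separated molecules, wherever nothing else is named. For the step as a whole, the computed figure is a reaction energy that comes to -63.6 kcal/mol between the separate, relaxed molecules of the two sides, in electronic energy at M06-2X/def2-TZVP//B3LYP-D3(BJ)/def2-SVP in the gas phase. Bending the two molecules into their shapes at the saddle point has a price: the electronic distortion energy of partner B at B3LYP-D3(BJ)/def2-SVP in the gas phase, 7.8 kcal/mol, is smaller than that of partner A, 21.5 kcal/mol. Set against that stands an electronic interaction energy of -16.4 kcal/mol between the two distorted partners at the transition state at B3LYP-D3(BJ)/def2-SVP in the gas phase. The climb comes out in the first instance as a 13.0 kcal/mol barrier above the separated molecules, in electronic energy at B3LYP-D3(BJ)/def2-SVP in the gas phase. The figure to carry away from this step is a 22.7 kcal/mol barrier above the separated molecules, in electronic energy at M06-2X/def2-TZVP//B3LYP-D3(BJ)/def2-SVP in the gas phase. The blind forecast of 23.5 kcal/mol for the barrier in electronic energy above the separated molecules at M06-2X/def2-TZVP//B3LYP-D3(BJ)/def2-SVP in the gas phase lies 0.8 kcal/mol over the calculated value and counts as a hit.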